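What lies before the forecaster is the reaction as drawn, `CO[C:4]1=[C:7](C2OCCO2)[C@H:6]2CC[C@@H:1]1[C:5]2=[O:9]>>CO[C:4]1=[CH:1]CC[CH:6]=[C:7]1C1OCCO1.[C-:5]#[O+:9]`, with the level and the medium named; no energy, length or charge of the calculation is in sight. In the reactant, C1 and C6 are the bridgeheads of a bicyclic skeleton. Three bridges join them: the carbonyl carbon C5 with its oxygen O9, a chain of two methylene groups, and the pair C4 and C7, which share a double bond. C4 is bonded to C1 and carries the methoxy group, while C7 is bonded to C6 and carries the dioxolane ring. On the product side stand carbon monoxide and a six-membered ring with two double bonds. The drawing fixes the bookkeeping: C6-C5 and C1-C5 break, C6-C7 and C4-C1 each rise to a double bond, C7-C4 drops to a single bond, and C5-O9 ends as the triple bond of the departing molecule.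

The step drawn here, read from left to right, is a cheletropic loss of carbon monoxide from a cyclic ketone to a diene.

The forecaster reasoned that a bridged ketone giving a conjugated diene and a very stable small molecule would have a large driving force. It thought that the release of a second particle would add to that force. The saddle point should then come well before the product in its bond lengths. The carbonyl carbon was thought to stay pyramidal (a mistaken premise, as it starts out trigonal planar in the ketone), and the ring-opening motion was thought to be incomplete at the saddle. The forecaster concluded that the transition state would be early. Both breaking bonds should be stretched at that point, and each should still interact clearly with the departing carbon.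

For the height of the step, the forecaster argued from the substituents. It reasoned that the methoxy group on C4 and the dioxolane ring on C7 would raise the electron richness of the C4-C7 double bond (probably a mistake for the dioxolane, whose acetal carbon is weakly electron-withdrawing), and that the orbital of this bond would take part in loosening the two bridge bonds. The barrier should then lie somewhat beneath that of the unsubstituted parent ketone. The forecaster expected part of the entropic benefit of fragmentation to appear at the transition state, which would trim the barrier further.

In the calculation, the path runs in one stage. The starting structure has C6-C5 at 1.54 Å at the reactant end of the path and C1-C5 at 1.55 Å. The optimised saddle point has C6-C5 at 2.03 Å at the transition state; the forecast of 2.12 Å for C6-C5 came out 0.09 Å too long, which counts as a hit. The same structure shows C1-C5 at 2.12 Å; the forecast of 2.20 Å for C1-C5 came out 0.08 Å too long, which counts as a hit. C1-C5 at the transition state, 2.12 Å, is longer than C6-C5, 2.03 Å.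

The electronic structure of the saddle point comes next, and bond orders are Wiberg bond orders in the IAO basis and charges are IAO charges, at B3LYP-D3(BJ)/def2-SVP. The two bridge bonds show a C6-C5 bond order of 0.44 at the transition state and a C1-C5 bond order of 0.39. The departing carbonyl unit has a C5-O9 bond order of 2.20. Within the ring, the same structure carries a C6-C7 bond order of 1.34, a C4-C1 bond order of 1.33 and a C7-C4 bond order of 1.31. How far have the bridge bonds come? C6-C5 has made 53% of its change in bond order, and C1-C5 has made 58% of its change in bond order. The two breaking bonds have made 55% of their change in bond order on average, with a synchronicity of 0.96 at the transition state. The blind forecast that the transition state would be early does not hold: this is a central transition state.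

The charges complete the view of the bridge. The carbonyl carbon goes from 0.40 e on C5 at the reactant end of the path to 0.18 e on C5 at the transition state. Its neighbour C6 goes from -0.15 e on C6 at the reactant end of the path to -0.10 e on C6 at the transition state. The other bridgehead has -0.19 e on C1 at the reactant end of the path and -0.19 e on C1 at the transition state.

That leaves the height of the step. For the energies, unless something else is named, an energy here is a free energy (harmonic, 1 M) at PBE0-D3(BJ)/def2-SVP on geometries from B3LYP-D3(BJ)/def2-SVP in the gas phase, and a barrier is counted from the minimum at the reactant end of the path. Going from the gas phase to the SMD (solvation model based on density) continuum model of toluene at B3LYP-D3(BJ)/def2-SVP, in electronic energy, raises the barrier, counted from the reactant at its lowest located minimum, by 2.2 kcal/mol. Going from the gas phase to a conductor-like polarizable continuum model of acetonitrile at B3LYP-D3(BJ)/def2-SVP, in electronic energy, raises the barrier, counted from the reactant at its lowest located minimum, by 1.8 kcal/mol. Going from the gas phase to the SMD (solvation model based on density) continuum model of acetonitrile at B3LYP-D3(BJ)/def2-SVP, in electronic energy, raises the barrier, counted from the reactant at its lowest located minimum, by 3.0 kcal/mol. On the geometries optimised at B3LYP-D3(BJ)/def2-SVP, the saddle point's and those of the minima on both sides, the barrier in free energy (harmonic, 1 M) above the minimum at the reactant end of the path in the gas phase comes to 32.3 kcal/mol at B3LYP-D3(BJ)/def2-SVP, 31.8 kcal/mol at B3LYP/6-31G(d), 32.9 kcal/mol at M06-2X/def2-TZVP, 40.1 kcal/mol at ωB97X-D/def2-SVP and 38.7 kcal/mol at PBE0-D3(BJ)/def2-SVP. The blind forecast of 27.0 kcal/mol for the barrier in free energy (harmonic, 1 M) above the minimum at the reactant end of the path at PBE0-D3(BJ)/def2-SVP//B3LYP-D3(BJ)/def2-SVP in the gas phase came out 11.7 kcal/mol too low.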